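`CCOC(=O)[C:5]#[N+:9][S-:2].C[N:4]=[CH2:6]`

The ester group sits directly on C5, the carbon at one end of a chain that runs from C5 through N9 to S2. C5 is triple-bonded to N9, which carries a formal positive charge, and the terminal S2 carries a formal negative charge. In the other reactant, N4 bears a methyl group and is double-bonded to C6, a methylene end. The reaction as drawn is `CCOC(=O)[C:5]#[N+:9][S-:2].C[N:4]=[CH2:6]>>CCOC(=O)[C:5]1=[N:9][S:2][CH2:6][N:4]1C`. Two bonds form, C5-N4 and S2-C6. N4-C6 drops to a single bond, and C5-N9 is drawn as a double bond in the product. The product is a five-membered ring.

The step drawn here, read from left to right, is a 1,3-dipolar cycloaddition of a nitrile sulfide to an imine.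

How high is the barrier of this step? Which kind of energy does a given number belong to, and from which starting point is it counted? What follows is electronic energy at ωB97M-V/def2-TZVP on geometries from B3LYP-D3(BJ)/def2-SVP in the gas phase, with each barrier counted from the separated molecules, wherever nothing else is named. For this saddle point the calculation gives a 2.1 kcal/mol barrier at ωB97M-V/def2-TZVP//B3LYP-D3(BJ)/def2-SVP in the gas phase, in electronic energy, above the separated molecules.

The kinds of energy can now be taken in turn. The first correction brings a 3.2 kcal/mol barrier at ωB97M-V/def2-TZVP//B3LYP-D3(BJ)/def2-SVP in the gas phase, in electronic energy with zero-point energy, above the separated molecules. The next entry is a 2.8 kcal/mol barrier at ωB97M-V/def2-TZVP//B3LYP-D3(BJ)/def2-SVP in the gas phase, in enthalpy, above the separated molecules. The free energy of activation is the difference in Gibbs free energy between the transition state and its starting point, the quantity that transition-state theory places in the exponent of the rate constant. The first such value is a 14.9 kcal/mol barrier at ωB97M-V/def2-TZVP//B3LYP-D3(BJ)/def2-SVP in the gas phase, in free energy (harmonic, 1 atm), above the separated molecules. A separate treatment of the soft vibrations yields a 15.5 kcal/mol barrier at ωB97M-V/def2-TZVP//B3LYP-D3(BJ)/def2-SVP in the gas phase, in free energy (low modes after Grimme, 1 atm), above the separated molecules. The choice of standard state remains. The harmonic treatment now gives a 13.0 kcal/mol barrier at ωB97M-V/def2-TZVP//B3LYP-D3(BJ)/def2-SVP in the gas phase, in free energy (harmonic, 1 M), above the separated molecules. With the soft vibrations treated separately as well, the calculation arrives at a 13.6 kcal/mol barrier at ωB97M-V/def2-TZVP//B3LYP-D3(BJ)/def2-SVP in the gas phase, in free energy (low modes after Grimme, 1 M), above the separated molecules.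

All of these values share one zero, the separated molecules. The two partners also form a complex, and the minimum at the reactant end of the path offers a second zero. From that minimum the climb comes out as an 8.5 kcal/mol barrier at ωB97M-V/def2-TZVP//B3LYP-D3(BJ)/def2-SVP in the gas phase, in electronic energy, above the complex of the two partners. The matching free-energy value is a 10.2 kcal/mol barrier at ωB97M-V/def2-TZVP//B3LYP-D3(BJ)/def2-SVP in the gas phase, in free energy (low modes after Grimme, 1 M), above the complex of the two partners.

How far apart do the two zeros lie? Counted from the complex of the two partners the barrier in electronic energy at B3LYP-D3(BJ)/def2-SVP in the gas phase is 8.0 kcal/mol higher than counted from the separated molecules. One caution: in a basis of this size each partner borrows the other's basis functions once the two are close, which lowers the complex and the transition state by a few kcal/mol against the separated molecules (basis-set superposition).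

The path ends at the five-membered ring. The step has a reaction energy of -35.3 kcal/mol at B3LYP-D3(BJ)/def2-SVP in the gas phase, in electronic energy, between the minima at the two ends of the path. The path has a reaction energy of -44.3 kcal/mol at ωB97M-V/def2-TZVP//B3LYP-D3(BJ)/def2-SVP in the gas phase, in electronic energy, between the minima at the two ends of the path.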